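Which groups sit on or next to the reacting atoms of `C1CC1[N+:7](=[CH2:4])[O-:2].c1coc([C:8]#[N:5])n1>>c1coc([C:8]2=[N:5][CH2:4][N:7](C3CC3)[O:2]2)n1`?

The step drawn here, read from left to right, is a 1,3-dipolar cycloaddition of a nitrone to a nitrile.

On the nitrone, N7 bears a cyclopropyl group and a formal positive charge. O2 carries a formal negative charge and is bonded to N7 alone. C4 is a methylene end, double-bonded to N7 and carrying two hydrogens. On the nitrile, C8 is the carbon of the cyano group and N5 is its terminal nitrogen. C8 is attached to an oxazole ring, at the ring carbon that lies between the ring oxygen and the ring nitrogen.

What stands on the product side? One neutral molecule, built on a five-membered ring that runs O2, N7, C4, N5, C8 and closes back on O2. The formal charges on N7 and O2 are gone.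

Which bonds are new, and which are gone? Two bonds form: C4-N5 and O2-C8. No bond breaks. C4-N7 drops to a single bond, and N5-C8 goes from triple to double, which gives the new ring its one double bond.

What surrounds the two carbons now? C4 stands between two nitrogens, N5 and N7. C8 has O2, N5 and the oxazole ring as its neighbours.

The geometries come from B3LYP-D3(BJ)/def2-SVP and stay the same at both levels; the comparison is of electronic energies in the gas phase; each reaction energy is taken between the separate, relaxed molecules of the two sides.

From B3LYP/def2-SVP to B3LYP-D3(BJ)/def2-SVP this step's reaction energy goes from -24.4 kcal/mol to -28.8 kcal/mol: the reaction energy shifts by -4.4 kcal/mol.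

For this class (67 counted steps), the median shift is -5.8 kcal/mol, with eight of ten between -6.9 kcal/mol and -4.8 kcal/mol; this step, one of those counted, lies over that span.

On a further step of the class, the estimate of the reaction energy at B3LYP-D3(BJ)/def2-SVP is the value at B3LYP/def2-SVP less 5.8 kcal/mol, allowing 1.1 kcal/mol, as far as that span reaches from the median; what the margin covers is the shift's spread among the counted steps, not the error of either level.

This step by the rule: -24.4 kcal/mol less 5.8 kcal/mol comes to -30.2 kcal/mol; at B3LYP-D3(BJ)/def2-SVP the calculation gives -28.8 kcal/mol; 1.4 kcal/mol apart, outside the margin.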